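`COC(=O)[C:6]1=[C:10](COC(C)=O)[O:3][C:7](=[O:2])[C:9]1=[O:5]`

The five-membered ring of the reactant holds C6, C10, O3, C7 and C9. C6 bears a methyl ester group, and C10 bears an acetoxymethyl group, joined to the ring through its methylene carbon. C6 and C10 share the one carbon-carbon double bond of the ring. C10 is also bonded to the ring oxygen O3, and O3 to C7. C7 is a carbonyl carbon with O2 as its oxygen. Its other ring neighbour, C9, is a carbonyl carbon too, with O5 as its oxygen, and C9 closes the ring to C6.

What is the reaction as drawn? Written out with its labels, it is `COC(=O)[C:6]1=[C:10](COC(C)=O)[O:3][C:7](=[O:2])[C:9]1=[O:5]>>COC(=O)[C:6]([C:10](COC(C)=O)=[O:3])=[C:9]=[O:5].[C-:7]#[O+:2]`.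

The step drawn here, read from left to right, is a loss of carbon monoxide from a furan-2,3-dione to an alpha-oxoketene.

Which bonds are cut? Two bonds break, O3-C7 and C7-C9. These are the two ring bonds at C7, and the ring opens at both of them. C7 departs with O2 as carbon monoxide, and C7-O2 rises to a triple bond.

Which bonds change their order in what remains? O3-C10 rises to a double bond. C6-C10 drops to a single bond. C9-C6 rises to a double bond.

What does the open-chain product bear at the reacting atoms? C10 is now a ketone carbon, with O3 as its oxygen and the acetoxymethyl group still in place. C6 bears the methyl ester group and that ketone carbon, and it is the end of the ketene unit that runs through C9 to O5.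

Geometries from B3LYP-D3(BJ)/def2-SVP; on them electronic energies in the gas phase, barriers from the reactant at its lowest located minimum.

From B3LYP-D3(BJ)/def2-SVP to B3LYP-D3(BJ)/def2-TZVP this step's barrier goes from 25.1 kcal/mol to 22.2 kcal/mol: by -2.9 kcal/mol.

Over 219 steps of the class, computed alike, that change has a median of -3.4 kcal/mol; its middle eight tenths run from -4.3 kcal/mol to -2.9 kcal/mol: this step lies at the upper edge of that span.

Add the class's median to a barrier at B3LYP-D3(BJ)/def2-SVP: in eight of ten or more of these steps the sum lay within 0.9 kcal/mol of the barrier at B3LYP-D3(BJ)/def2-TZVP; on a next step of the class allow for as much.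

For this step too the sum came within the allowance: 21.7 kcal/mol, 0.5 kcal/mol from its barrier at B3LYP-D3(BJ)/def2-TZVP.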